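Look at the drawn reactant with me, `C[C:4](=[C:1]=[NH:9])[C:6](=O)[CH2:8]O`. C4 sits in the middle: it carries a methyl group, it is doubly bonded to C1, and it is singly bonded to the ketone carbon C6. C1 in turn is doubly bonded to N9, which bears a hydrogen. On the other side of C6 hangs C8, a methylene carbon with a hydroxyl group on it.

Now the product, `[H]/[N:9]=[C:1](/[C:4](C)=[C:6]=O)[CH2:8]O`. What has moved? The hydroxymethyl group. C8-C6 breaks and C8-C1 forms. C6-C4 rises to a double bond and C4-C1 drops to a single bond. At the transition state C8, C1, C4 and C6 make up a ring of four atoms, and N9 stands outside it.

What would you say with nothing but these drawings? A forecaster tried exactly that. The forecaster reasoned that a saturated carbon migrates poorly, since it would have to bridge two ends at once with a single orbital. It thought that the hydroxyl group on C8 and the nitrogen N9 could lend the crossing some separation of charge, and it expected this to ease the barrier somewhat. The forecaster argued that C8 would have to come largely free of C6 before it could bond to the distant C1, so it expected C8-C6 to change before C8-C1. It judged the two sides to be close in energy, so the transition state should sit midway. The forecaster pictured a single passage, and it expected no hidden intermediate on the way.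

Now walk the path from the reactant end. Two conventions before we start: the level is B3LYP-D3(BJ)/def2-SVP in the gas phase and the energies are given in electronic energy, unless something else is named; a barrier is counted from the minimum at the reactant end of the path. Likewise, the bond orders are of Wiberg's kind, in the IAO basis.

Keep your eye on C8 and its two partners, C6 and C1. At our opening stop, 24% into the stretch of the path in which the bonds change, the electronic energy at B3LYP-D3(BJ)/def2-SVP in the gas phase stands at 49.7 kcal/mol above the minimum at the reactant end of the path; C8-C1 is 2.31 Å long (bond order 0.10), C8-C6 is 1.90 Å long (0.67).

Where does C8 stand once it has gone on across the ring? Look at the same two distances again: 51% into that stretch the energy stands at 57.8 kcal/mol; C8-C1 is 2.14 Å long (bond order 0.43), C8-C6 is 2.16 Å long (0.28).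

How high is the top of the climb between these stops? The path's own level yields a barrier in electronic energy above the minimum at the reactant end of the path at B3LYP-D3(BJ)/def2-SVP in the gas phase that comes to 58.8 kcal/mol. A second level on the same geometries has a barrier in electronic energy above the minimum at the reactant end of the path at ωB97M-V/def2-TZVP//B3LYP-D3(BJ)/def2-SVP in the gas phase that comes to 63.4 kcal/mol.

Now set the forecast against all this. On the height, the blind forecast of 40.0 kcal/mol for the barrier in electronic energy above the minimum at the reactant end of the path at B3LYP-D3(BJ)/def2-SVP in the gas phase came out 18.8 kcal/mol too low. And which of the two bonds at C8 goes ahead of the other? The blind forecast that C8-C6 would change before C8-C1 along the path has the numbers leaning its way: they put the breaking of C8-C6 ahead, though not by enough on every measure for a firm call. As for where the saddle point sits, the forecast that the transition state would be central holds: judged by how far the bond changes have come, the transition state is central. The forecast that the path would run in one stage holds: the path runs in one stage.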